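Let us start with what the drawing shows. In `C[CH2:4]/[C:2](N)=[N:8]\[C:6](N)=[CH2:9]` the carbon C2 carries an amino group, the ethyl chain through its methylene C4, and a double bond to N8. N8 is singly bonded to C6, and C6 carries a second amino group and the terminal methylene C9 through a double bond. We write the product next to it: `C[CH2:4][CH2:9]/[C:6](N)=[N:8]\[C-:2]=[NH2+]`. The ethyl group has left C2 and now sits on C9, giving a propyl chain on C6. In bond terms, C4-C2 breaks and C4-C9 forms. C6-C9 and C2-N8 drop to single bonds, and C6-N8 and the bond from C2 to its amino nitrogen rise to double bonds. C2 is left with only two neighbours, N8 and its nitrogen, and is drawn with a negative formal charge beside a positive one on that nitrogen.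

We have one saddle point for this shift, with a minimum on each side of it, all three optimised at B3LYP-D3(BJ)/def2-SVP; the other levels are single points on those structures. Before any energy goes on the board, we fix the convention: unless something else is named, an energy here is an electronic energy at B3LYP-D3(BJ)/def2-SVP in the gas phase, and a barrier is counted from the minimum at the reactant end of the path.

Two questions are open. What does the dispersion term do to the height of this barrier? And what does the change of level do to it?

We take the dispersion term to begin with: at B3LYP-D3(BJ)/def2-SVP, in electronic energy, the D3(BJ) dispersion term moves the barrier, counted from the minimum at the reactant end of the path, by 0.8 kcal/mol, which counts as about the same. For the other level, in electronic energy in the gas phase, the change from B3LYP-D3(BJ)/def2-SVP to M06-2X/def2-TZVP//B3LYP-D3(BJ)/def2-SVP raises the barrier, counted from the minimum at the reactant end of the path, by 5.1 kcal/mol.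

Now the heights themselves, in that same order of levels. How high is the climb for carrying an ethyl group from C2 across to C9? According to the calculation, the barrier in electronic energy above the minimum at the reactant end of the path in the gas phase, always with the saddle point and the minima on both sides as optimised at B3LYP-D3(BJ)/def2-SVP, comes to 78.7 kcal/mol at B3LYP-D3(BJ)/def2-SVP, 79.5 kcal/mol at B3LYP/def2-SVP and 83.8 kcal/mol at M06-2X/def2-TZVP.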